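As drawn, `C[N:9](C)[C:7][CH2:1]F>>C[N:9](C)/[CH:7]=[CH:1]\F` places a dimethylamino group on C7 and a fluorine atom on the neighbouring C1. As drawn, from left to right, this step is a 1,2-shift of hydrogen in a singlet carbene. The reactant, `C[N:9](C)[C:7][CH2:1]F`, is the carbene: C7 is its carbene carbon and carries no hydrogen, while C1 carries two hydrogens, H1 among them, beside the fluorine atom. The product, `C[N:9](C)/[CH:7]=[CH:1]\F`, is an enamine whose alkene carbon C1 bears the fluorine atom. H1 passes from C1 to C7: H1-C7 forms and H1-C1 breaks. Of all the atoms, H1 alone changes its bonding partners. C1-C7 rises to a double bond. In the product, C7 and C1 each carry one hydrogen. The drawing places N9 and the fluorine atom cis across that double bond, a feature the reactant cannot show, as it has no such double bond. In this class one molecule becomes another; both reaction energies are taken between the reactant and the product, each at its lowest located minimum, the reactant side's energy being taken off the product side's; the level is B3LYP-D3(BJ)/def2-SVP in the gas phase, for geometries and harmonic frequencies too; 298.15 K, every species an ideal gas at 1 atm. For this step the calculation gives a reaction energy of -28.6 kcal/mol in electronic energy and of -28.2 kcal/mol in free energy: its correction is +0.4 kcal/mol. Whatever the class, over 14,077 computed steps in which one molecule becomes another, the largest with 26 non-hydrogen atoms, 0.0 kcal/mol is the median correction, and from -1.7 kcal/mol to +2.8 kcal/mol lie four in five; for any such step of a class not counted here the electronic reaction energy stands as the estimate; margin 2.8 kcal/mol. In this class by itself 117 steps are counted: a median correction of +1.7 kcal/mol, with four in five from +0.3 kcal/mol to +2.8 kcal/mol; the step told here stands inside that range. The reaction energy in free energy of a further step of this class is estimated by its electronic reaction energy plus 1.7 kcal/mol, the margin being 1.4 kcal/mol, as far as that range reaches from the median; it is the correction's spread that the margin measures: how accurate the reaction energy is at this level is another matter. This step by the coarser rule: -28.6 kcal/mol unchanged, against -28.2 kcal/mol from the calculation, a gap of 0.4 kcal/mol, inside that rule's margin of 2.8 kcal/mol. Worked with the class's median, -28.6 kcal/mol plus 1.7 kcal/mol comes to -26.9 kcal/mol, 1.3 kcal/mol from the computed -28.2 kcal/mol, inside the class's margin of 1.4 kcal/mol; the nearer estimate is the coarser one.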